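`CC(C)(C)[C:7]1=[C:1](C)[CH2:9][S@@:2](=O)[O:6][CH2:8]1>>CC(C)(C)[C:7]([C:1](C)=[CH2:9])=[CH2:8].O=[S:2]=[O:6]`

`COC(=O)[C:7]1=[C:1](C)[CH2:9][S@:2](=O)[O:6][CH2:8]1>>COC(=O)[C:7]([C:1](C)=[CH2:9])=[CH2:8].O=[S:2]=[O:6]`

As drawn, from left to right, either reaction is a retro-hetero-Diels-Alder loss of sulfur dioxide from a sultine to a diene.

Both the tert-butyl member and the methoxycarbonyl member start from the same kind of six-membered ring, which runs from C7 through C1, C9, S2, O6 and C8 and back to C7. In each ring, C1 and C7 share a carbon-carbon double bond, C1 carries a methyl group, C8 and C9 are methylene carbons, and S2 bears a doubly bonded oxygen outside the ring. Two bonds break in both reactions: C9-S2 and C8-O6. No new connection between atoms forms. C9-C1 and C7-C8 rise to double bonds, C1-C7 drops to a single bond, and O6-S2 rises to a double bond. The one group that is changed stands on C7: a tert-butyl group in the tert-butyl member, a methoxycarbonyl group in the methoxycarbonyl member. C7 keeps all its neighbours and loses no bond to any of them. It is bonded directly to C8, a carbon of the breaking C8-O6 bond, and C1 lies between it and C9, the carbon of the breaking C9-S2 bond. The products are sulfur dioxide, which holds S2, O6 and the oxygen from outside the ring, and a diene with the carbon chain C8, C7, C1, C9, which keeps the methyl group on C1 and the changed group on C7.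

Each structure is the one optimised at B3LYP-D3(BJ)/def2-SVP, whatever the level of its energy; the zero of both barriers is the reactant at its lowest located minimum; no lower barrier is named where the two lie within 1.0 kcal/mol; the barriers are given in electronic energy, in the gas phase.

The tert-butyl member's barrier stands at 21.2 kcal/mol and the methoxycarbonyl member's at 19.5 kcal/mol at B3LYP/def2-SVP: the two lie 1.7 kcal/mol apart, and the methoxycarbonyl member has the lower barrier.

For the tert-butyl member the barrier at B3LYP-D3(BJ)/def2-SVP is 20.8 kcal/mol, for the methoxycarbonyl member it is 18.9 kcal/mol; the methoxycarbonyl member's is the lower by 1.9 kcal/mol.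

Between B3LYP/def2-SVP and B3LYP-D3(BJ)/def2-SVP the two barriers move by -0.4 kcal/mol (the tert-butyl member) and -0.6 kcal/mol (the methoxycarbonyl member): the gap (the methoxycarbonyl member's barrier less the tert-butyl member's) goes from -1.7 kcal/mol to -1.9 kcal/mol and so moves by 0.2 kcal/mol.

With 289 pairs of 249 reactions of this class counted, the median size of a barrier's move is 0.5 kcal/mol, that of a gap's move 0.2 kcal/mol; 0.7 kcal/mol or less is the move of eight gaps in ten; 155 of the pairs have a gap that is called at B3LYP/def2-SVP: at B3LYP-D3(BJ)/def2-SVP the order is kept in 135 of these, turned round in none and too close to call in 20; this pair is among those counted.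

As for a further pair of this class, take the gap at B3LYP/def2-SVP as the estimate of the gap at B3LYP-D3(BJ)/def2-SVP, usually to within 0.7 kcal/mol; a single barrier is another matter: its median move, 0.5 kcal/mol, is at least twice the gap's, 0.2 kcal/mol; the 0.7 kcal/mol comes from the spread of the gaps' moves and says nothing of the error of either level.

This pair's gap moves by 0.2 kcal/mol, within the allowance of 0.7 kcal/mol; and the order stands: the lower barrier is the methoxycarbonyl member's at B3LYP/def2-SVP and at B3LYP-D3(BJ)/def2-SVP.

How often such an estimate holds was counted on some computed cases of the class; for further cases it may hold less often.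

The members are compared by their exo transition states, and the endo ones are left out.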